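`[N-:8]=[N+:3]=[O:2].CCOC(=O)[C:9]1=[CH:7]CCCC1>>CCOC(=O)[C@@:9]12CCCC[C@@H:7]1[N:8]=[N:3][O:2]2`

`[N-:8]=[N+:3]=[O:2].CC(=O)OC[C:9]1=[CH:7]CCCC1>>CC(=O)OC[C@@:9]12CCCC[C@@H:7]1[N:8]=[N:3][O:2]2`

Read from left to right, both reactions drawn here are of one class: each is a 1,3-dipolar cycloaddition of nitrous oxide to an alkene.

One group is swapped between the two drawings: the ethoxycarbonyl member has an ester carbonyl carbon attached straight to C9, and the acetoxymethyl member has a methylene carbon there, which in turn bears the oxygen of an acetate ester. The rest of the two drawings is the same. Each alkene is a cyclohexene, a six-membered carbon ring with its double bond between C9 and C7, and C7 carries one hydrogen. The other reactant in both is nitrous oxide, the chain N8, N3, O2, drawn with a negative charge on N8 and a positive charge on N3. Two bonds form: O2-C9 and N8-C7. C9-C7 drops to a single bond, and O2-N3 drops to a single bond. The drawing shows no bond breaking outright. The swapped group stands directly on C9, an atom that gains a bond. Each product has a new five-membered ring of O2, N3, N8, C7 and C9, with a double bond between N8 and N3, fused to the carbon ring along C9-C7. In each product, C9 bears O2, C7, a ring carbon and the swapped group, and C7 keeps its hydrogen.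

The kind of energy and the level stay the same throughout: electronic energy, at B3LYP-D3(BJ)/def2-SVP; the geometries come from the gas phase for both media; which barrier is the lower is said only for gaps over 1.0 kcal/mol; a barrier means, for both members, the height above the separated molecules.

In the gas phase the barrier is 25.3 kcal/mol for the ethoxycarbonyl member and 23.3 kcal/mol for the acetoxymethyl member: the two lie 2.0 kcal/mol apart, and the acetoxymethyl member has the lower barrier.

In a conductor-like polarizable continuum model of acetonitrile one finds a barrier of 25.9 kcal/mol for the ethoxycarbonyl member and of 23.9 kcal/mol for the acetoxymethyl member, a gap of 2.0 kcal/mol with the acetoxymethyl member as the lower.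

With the change of medium the ethoxycarbonyl member's barrier moves by +0.6 kcal/mol and the acetoxymethyl member's by +0.6 kcal/mol; the gap, the acetoxymethyl member's barrier less the ethoxycarbonyl member's, stays at -2.0 kcal/mol: unchanged to the tenth.

Among 268 counted pairs that 236 reactions of the class form, a barrier's move has a median size of 0.4 kcal/mol, a gap's move one of 0.5 kcal/mol, and eight of ten gaps move by no more than 1.0 kcal/mol; taken over the 143 pairs whose gap is called in the gas phase: the same order in the conductor-like model of acetonitrile in 127, the other order in none, too close to call in 16; this pair is one of those counted.

Where a further pair of the class comes in, the gap in the gas phase stands for the gap in the conductor-like model of acetonitrile, give or take 1.0 kcal/mol in eight cases of ten; a barrier by itself moves by 0.4 kcal/mol in the median, no further than a gap (0.5 kcal/mol); these numbers are on the change of medium alone, not on how true the continuum model is.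

For this pair the gap's move is 0.0 kcal/mol: within the 1.0 kcal/mol that covers eight cases of ten; the order of the two holds, with the acetoxymethyl member the lower in the gas phase as in the conductor-like model of acetonitrile.

How often such an estimate holds was counted on some computed cases of the class; for further cases it may hold less often.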